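Step for the notes, as drawn: `C/[N:4]=[N+:1](\C)[N-:3]C(=O)C(F)(F)F.C[C:7](C)=[CH2:8]>>C[N:4]1[N:1](C)[N:3](C(=O)C(F)(F)F)[CH2:8][C:7]1(C)C`. The step drawn here, read from left to right, is a 1,3-dipolar cycloaddition of an azimine to an alkene.

Start with what sits on the reacting atoms. The azimine is a chain of three nitrogens, N4, N1 and N3, with N1 in the middle. N4 carries a methyl group and is double-bonded to N1. N1 carries a second methyl group and the formal plus charge. N3 carries the formal minus charge and a trifluoroacetyl group, attached through its carbonyl carbon. That group has a trifluoromethyl group on the carbonyl carbon, and none of its bonds appears among the changes in this step.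

The alkene has four carbons and a terminal double bond, C7-C8. C7 is the substituted end, with two methyl groups and no hydrogen. C8 is the methylene end, with two hydrogens.

The two ends of the nitrogen chain meet the two alkene carbons, and the pairing is specific: N4, with its methyl group, goes to C7, and N3, with its acyl group, goes to C8. N4-C7 forms. N3-C8 forms. N4-N1 drops to a single bond, and C7-C8 drops to a single bond.

New in the product is a ring of five atoms, three nitrogens in a row closed by two carbons. Its nitrogens are neutral, each with three single bonds. N4 now bears C7, N3 now bears C8, and C7 is a quaternary carbon with its two methyl groups, N4 and C8.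

Counted from the separated molecules: electronic energies, gas phase, geometries from B3LYP-D3(BJ)/def2-SVP throughout. The barrier of this step: 15.9 kcal/mol at M06-2X/def2-TZVP; 15.4 kcal/mol at ωB97M-V/def2-TZVP; the move, -0.5 kcal/mol. Eight of ten of the 154 steps of its class computed alike show a move between -1.4 kcal/mol and +0.2 kcal/mol, with a median of -0.6 kcal/mol: this step lies inside that span. A next step of this class computed alike: its barrier at M06-2X/def2-TZVP plus the class's median, give or take 0.8 kcal/mol, is what to expect at ωB97M-V/def2-TZVP: it held in eight of ten or more of these steps. For this step too the sum came within the allowance: 15.3 kcal/mol, 0.1 kcal/mol from its barrier at ωB97M-V/def2-TZVP.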